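Which bonds form, and which bonds change their drawn order, in the step `COc1ccc([C:3]#[N+:2][S-:5])cc1.C[C:9]1=[CH:7]C1>>COc1ccc([C:3]2=[N:2][S:5][C@@:9]3(C)C[C@@H:7]23)cc1`?

In `COc1ccc([C:3]#[N+:2][S-:5])cc1` a para-methoxyphenyl ring sits on C3, and C3 is triple-bonded to N2. N2 carries a formal positive charge and is bonded to S5, which carries a formal negative charge. The other reactant, `C[C:9]1=[CH:7]C1`, is a three-membered carbon ring with a double bond between C7 and C9. C9 bears a methyl group, C7 bears one hydrogen, and the third ring atom is a methylene carbon.

As drawn, from left to right, this step is a 1,3-dipolar cycloaddition of a nitrile sulfide to an alkene.

The reacting atoms are C3 and S5 at the two ends of the nitrile sulfide, and C7 and C9 of the alkene. Two molecules enter and one leaves, the bicyclic `COc1ccc([C:3]2=[N:2][S:5][C@@:9]3(C)C[C@@H:7]23)cc1`. No bond breaks as drawn. C3-C7 forms between the aryl-bearing carbon and the ring carbon with the hydrogen. S5-C9 forms between the sulfur and the methyl-bearing carbon. C3-N2, triple on the reactant side, is drawn double on the product side, and C7-C9 drops to a single bond. The new bonds close a five-membered ring of C3, N2, S5, C9 and C7, and this ring shares C7-C9 with the three-membered ring. The formal charges on N2 and S5 are absent from the product as drawn. C7 and C9 are both drawn as stereocentres in the product.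

A single level serves throughout, B3LYP-D3(BJ)/def2-SVP in the gas phase, for geometries and harmonic frequencies too; the two reaction energies told here are taken between the separate, relaxed molecules of the two sides, as the product side's energy less the reactant side's; in this class two molecules become one. The correction of this step is +4.3 kcal/mol: its reaction energy is -68.5 kcal/mol in electronic energy and -64.2 kcal/mol with zero-point energy. Joining two molecules into one turns part of their free motion into vibrations; each vibration holds zero-point energy even at absolute zero, and the product side carries more of that energy. Class aside, over 22,029 computed steps in which two molecules become one, none larger than 28 non-hydrogen atoms, the correction has a median of +4.5 kcal/mol, and four in five lie between +3.4 kcal/mol and +5.6 kcal/mol; so a step of no known class is estimated by its electronic reaction energy plus 4.5 kcal/mol, with 1.1 kcal/mol as the margin. That count is mostly of cycloadditions, though, and a whole class of any kind can lie outside its margin. For the 792 steps counted in this class alone the correction has a median of +3.8 kcal/mol and spans +3.3 kcal/mol to +4.6 kcal/mol in four cases of five; the step told here stands inside that range. With the class known, add 3.8 kcal/mol to a further step's electronic reaction energy to get the one with zero-point energy, with a margin of 0.8 kcal/mol, that range's farthest reach from its median; it is the correction's spread that the margin measures: how accurate the reaction energy is at this level is another matter. Here the rule by the count of molecules yields -64.0 kcal/mol and the calculation -64.2 kcal/mol: a gap of 0.2 kcal/mol, inside that rule's margin of 1.1 kcal/mol. By the class's rule the estimate is -68.5 kcal/mol plus 3.8 kcal/mol, or -64.7 kcal/mol: a gap of 0.5 kcal/mol to the computed -64.2 kcal/mol, inside that rule's margin of 0.8 kcal/mol; here the coarser rule comes nearer. B3LYP-D3(BJ)/def2-SVP puts this step's electronic reaction energy too high: on the same geometries ωB97M-V/def2-TZVP gives -76.5 kcal/mol.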